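Which bonds have to be made and which broken in `C[C:1](C)=[S+:4][O-:5].O=C/[CH:9]=[CH:2]/c1ccco1>>C[C:1]1(C)[S:4][O:5][C@H:2](c2ccco2)[C@H:9]1C=O`, and what stands on each side of the arrow?

As drawn, from left to right, this step is a 1,3-dipolar cycloaddition of a sulfine (a thiocarbonyl oxide) to an alkene.

Two bonds have to be made: C1-C9 and O5-C2, each joining one molecule to the other. C1-S4 drops to a single bond, and C9-C2 drops to a single bond. No bond is broken outright.

On the left stands the sulfine `C[C:1](C)=[S+:4][O-:5]`. Its C1 carries two methyl groups and is drawn double-bonded to S4; S4 bears a formal positive charge and O5 a formal negative one. Its partner `O=C/[CH:9]=[CH:2]/c1ccco1` is an unsaturated aldehyde with a trans double bond between C9 and C2. C9 carries the formyl group, and C2 carries a furan ring, attached through the ring carbon next to the ring oxygen.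

On the right stands one neutral molecule, `C[C:1]1(C)[S:4][O:5][C@H:2](c2ccco2)[C@H:9]1C=O`, with a five-membered ring that runs through C1, S4, O5, C2 and C9, sulfur and oxygen being neighbours in it. Both formal charges of the sulfine are gone from this structure. C2 and C9, each with one hydrogen, are drawn as stereocentres.

Both reaction energies are taken between the separate, relaxed molecules of the two sides, the reactant side's energy being taken off the product side's; everything here is at B3LYP-D3(BJ)/def2-SVP in the gas phase, the geometries and harmonic frequencies too; in this class two molecules become one; each species counts as an ideal gas at 1 atm, 298.15 K. This step has an electronic reaction energy of -26.2 kcal/mol; in free energy it stands at -8.5 kcal/mol: a correction of +17.7 kcal/mol. Two molecules end as one, so free motion has turned into vibration: the entropy term alone comes to +14.8 kcal/mol; zero-point energy and thermal enthalpy make up the other +2.9 kcal/mol of the correction. Over all 22,021 computed steps in which two molecules become one, whatever their class, none larger than 28 non-hydrogen atoms, +18.1 kcal/mol is the median correction, and from +16.1 kcal/mol to +19.7 kcal/mol lie four in five; without a class to go by, the estimate is the electronic reaction energy plus 18.1 kcal/mol, give or take 2.0 kcal/mol. That count is mostly of cycloadditions, though, and a whole class of any kind can lie outside its margin, often at about 15 kcal/mol. In this one class 512 steps are counted: median correction +18.6 kcal/mol, four fifths of them between +17.7 kcal/mol and +19.7 kcal/mol; the step told here stands at the lower end of that range. The finer rule puts the reaction energy in free energy of a further step of the class at its electronic reaction energy plus 18.6 kcal/mol, margin 1.1 kcal/mol, as far as that range reaches from the median; the margins told here describe the correction's spread, not the reaction energy's accuracy. Worked on this step, the rule by the count of molecules gives -8.1 kcal/mol; computed: -8.5 kcal/mol; 0.4 kcal/mol apart, inside the count's margin of 2.0 kcal/mol. The class's rule yields -26.2 kcal/mol plus 18.6 kcal/mol, that is -7.6 kcal/mol, and leaves 0.9 kcal/mol to the computed -8.5 kcal/mol: inside the class's margin of 1.1 kcal/mol; here the coarser rule comes nearer. Oxidised sulfur needs a larger basis than def2-SVP. With the geometries unchanged, a better level, ωB97M-V/def2-TZVP, gives this step an electronic reaction energy of -22.3 kcal/mol.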